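`C=C[N:8]=[N+:9]=[N-:1].c1coc([C:5]#[CH:2])n1>>C=C[n:8]1[n:9][n:1][c:5](-c2ncco2)[cH:2]1`

`C=C[N:8]=[N+:9]=[N-:1].Clc1ccc([C:5]#[CH:2])cc1>>C=C[n:8]1[n:9][n:1][c:5](-c2ccc(Cl)cc2)[cH:2]1`

One class holds both reactions shown: taken from left to right as drawn, either one is a 1,3-dipolar cycloaddition of an azide to an alkyne.

The single change between the two drawings is the group on C5: an oxazole ring in the oxazol-2-yl member, a chlorinated benzene ring in the 4-chlorophenyl member. The oxazole ring is bonded to C5 through its carbon between the ring oxygen and the ring nitrogen; the benzene ring is bonded through the carbon opposite the one bearing chlorine. On the left-hand side of each reaction stand two separate molecules. One is the azide common to both members, a vinyl group on the chain N8, N9, N1, with formal charges on N9 and N1. The other is a terminal alkyne, whose triple bond C2-C5 carries hydrogen on C2 and the varied group on C5. On the right-hand side of each reaction stands one molecule, a five-membered ring of N8, N9, N1, C5 and C2 with no formal charges. It has two bonds that the left-hand side lacks, N8-C2 and N1-C5, and the drawing shows no bond gone. C2-C5, triple on the left, is a ring bond on the right. The varied group sits directly on an atom whose bonds change: the alkyne carbon C5 on the left, the ring carbon C5 bearing the new bond N1-C5 on the right.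

Two reaction energies within 1.0 kcal/mol of each other are too close to call; otherwise the more negative one is named as the lower; structures are not part of the comparison: reactants and products are those of B3LYP-D3(BJ)/def2-SVP, and so are the harmonic frequencies; what is compared throughout is the reaction energy at B3LYP-D3(BJ)/def2-SVP in the gas phase; one definition serves both members: right-hand side less left-hand side, taken between the separate, relaxed molecules of the two sides; zero-point correction means adding, for each molecule, the energy that its harmonic vibrations keep at absolute zero. In electronic energy, -74.9 kcal/mol is computed as the reaction energy of the oxazol-2-yl member, -73.0 kcal/mol as that of the 4-chlorophenyl member, so that the oxazol-2-yl member lies 1.9 kcal/mol lower. Taken in the zero-point-corrected energy, the reaction energy is -70.3 kcal/mol in the oxazol-2-yl member's case and -68.3 kcal/mol in the 4-chlorophenyl member's; the difference comes to 2.0 kcal/mol, and the lower value belongs to the oxazol-2-yl member. Subtracting the oxazol-2-yl member's reaction energy from the 4-chlorophenyl member's gives the energy of a formal exchange: the 4-chlorophenyl member's reaction forwards, the oxazol-2-yl member's backwards. As the kind of energy changes, the oxazol-2-yl member's reaction energy shifts by +4.6 kcal/mol, the 4-chlorophenyl member's by +4.7 kcal/mol; with its sign, the difference is +1.9 kcal/mol before and +2.0 kcal/mol after the change, 0.1 kcal/mol apart. From 504 reactions of this class 697 pairs were formed and counted: one reaction energy shifts by 5.0 kcal/mol and a pair's difference by 0.1 kcal/mol (median sizes); in eight pairs out of ten the difference changes by 0.3 kcal/mol at most; for the 438 pairs that can be ranked in electronic energy, the ranking in the zero-point-corrected energy is the same in 424, reversed in none and too close to call in 14; the pairs counted for the class include this pair. Given a further pair from this class, take the difference in the zero-point-corrected energy to be its value in electronic energy: within 0.3 kcal/mol of that value eight times out of ten; in 424 of the 438 ranked pairs the lower member stays the same; one reaction energy alone shifts by 5.0 kcal/mol in the median, at least double the 0.1 kcal/mol of a difference; the accuracy of the harmonic treatment is not what these counts test. In this pair the difference changes by 0.1 kcal/mol, within the rule's 0.3 kcal/mol; the ranking is the same both times: the oxazol-2-yl member lies lower in electronic energy and in the zero-point-corrected energy.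

How often such an estimate holds was counted on some computed cases of the class; for further cases it may hold less often.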